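`CC(C)[N:8]=[N+:5]=[N-:4].C/[CH:1]=[CH:3]/C=O>>CC(C)[N:8]1[N:5]=[N:4][C@@H:3](C=O)[C@@H:1]1C`

`Fc1cccc([N:8]=[N+:5]=[N-:4])c1.C/[CH:1]=[CH:3]/C=O>>C[C@H:1]1[N:8](c2cccc(F)c2)[N:5]=[N:4][C@@H:3]1C=O`

As drawn, from left to right, either reaction is a 1,3-dipolar cycloaddition of an azide to an alkene.

One change separates the two structures: the group on N8, which is isopropyl in the isopropyl member and 3-fluorophenyl in the 3-fluorophenyl member. Everything else is drawn the same, except that the two products have opposite configurations at both C1 and C3; the hand drawn is arbitrary, as each reaction gives both enantiomers.

Each azide is an unbranched chain of three nitrogens. N8 carries the group, N5 in the middle carries the formal plus charge, and the terminal N4 carries the formal minus charge. The partner in both members is crotonaldehyde, with a trans double bond C1-C3, a methyl group on C1 and the aldehyde group on C3.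

Two bonds form: N8-C1 and N4-C3. No bond breaks as drawn. C1-C3 drops to a single bond, and N8-N5 drops to a single bond. The formal charges of the azide are gone from the drawn products.

The changed group sits directly on N8, an atom that gains a bond. The isopropyl group is attached through its central carbon, the 3-fluorophenyl group through a ring carbon. Its fluorine is further off, meta to that carbon.

Each product is a triazoline, a ring of five atoms: N8, N5, N4, C3 and C1. The ring keeps the changed group on N8, the aldehyde group on C3 and the methyl group on C1, and both C1 and C3 are stereocentres.

The barriers are given in electronic energy, all of them at B3LYP-D3(BJ)/def2-SVP; both members' barriers are counted from the separated molecules; both media use one set of geometries, optimised in the gas phase; at 1.0 kcal/mol or less a gap counts as too close to call.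

The barriers in the gas phase are 8.9 kcal/mol for the isopropyl member and 12.1 kcal/mol for the 3-fluorophenyl member: the isopropyl member has the lower barrier, by 3.2 kcal/mol.

For the isopropyl member the barrier in a conductor-like polarizable continuum model of toluene is 10.2 kcal/mol, for the 3-fluorophenyl member it is 12.8 kcal/mol: the isopropyl member has the lower barrier, by 2.6 kcal/mol.

The change from the gas phase to the conductor-like model of toluene moves the isopropyl member's barrier by +1.3 kcal/mol and the 3-fluorophenyl member's by +0.7 kcal/mol; taken as the 3-fluorophenyl member's barrier less the isopropyl member's, the gap is +3.2 kcal/mol in the gas phase and +2.6 kcal/mol in the conductor-like model of toluene, a move of 0.6 kcal/mol.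

Taking the counted pairs of the class together, 490 pairs of 505 reactions, barriers move by 0.8 kcal/mol in the median, gaps by 0.3 kcal/mol, each taken without its sign; in eight of ten pairs the gap moves by 0.6 kcal/mol at most; where the gap is called in the gas phase, in 278 pairs, the order holds in the conductor-like model of toluene in 253, turns in none and is too close to call in 25; the count takes in this pair too.

Turning to a further pair of the class, the estimate of the gap in the conductor-like model of toluene is the gap in the gas phase, to within 0.6 kcal/mol in eight cases of ten; a single barrier is another matter: its median move, 0.8 kcal/mol, is at least twice the gap's, 0.3 kcal/mol; the 0.6 kcal/mol comes from the spread of the gaps' moves and says nothing of the error of the continuum model.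

This pair's gap moves by 0.6 kcal/mol, within the allowance of 0.6 kcal/mol; the isopropyl member has the lower barrier in the gas phase and in the conductor-like model of toluene alike: the order holds.

How often such an estimate holds was counted on some computed cases of the class; for further cases it may hold less often.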